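What is actually drawn in the reactant `[CH:2]#[C:6][CH2:7][O:4][C:1](=[CH2:8])O[Si](C)(C)C`? C1 carries the trimethylsilyloxy group and O4, and it is double-bonded to the terminal methylene C8. O4 is joined to the methylene C7, and C7 sits next to the alkyne, C6 triple-bonded to the terminal carbon C2. The trimethylsilyl group stays on its own oxygen in the product `C=C=CCC(=O)O[Si](C)(C)C`.

What has to change on the way there? The new bond C8-C2 forms and O4-C7 breaks. C1-O4 rises to a double bond, C7-C6 rises to a double bond, and C8-C1 drops to a single bond. C6-C2 goes from a triple bond to a double bond. At the saddle point the reacting atoms form a ring of six atoms.

That saddle point and the minima on both sides were optimised at B3LYP-D3(BJ)/def2-SVP; every other level here is a single point on those geometries. A sceptic wants three things settled. How high is the barrier at the level of the geometries? What do the other levels give? How far apart do the numbers lie?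

Unless something else is named, an energy here is an electronic energy at B3LYP-D3(BJ)/def2-SVP in the gas phase, and a barrier is counted from the reactant at its lowest located minimum. The geometry's own level gives the step a 21.6 kcal/mol barrier in electronic energy above the reactant at its lowest located minimum at B3LYP-D3(BJ)/def2-SVP in the gas phase. Does that number belong to its level alone? The next single point brings a 25.2 kcal/mol barrier in electronic energy above the reactant at its lowest located minimum at M06-2X/6-31G(d)//B3LYP-D3(BJ)/def2-SVP in the gas phase. The remaining one brings a 25.2 kcal/mol barrier in electronic energy above the reactant at its lowest located minimum at ωB97X-D/6-311+G(d,p)//B3LYP-D3(BJ)/def2-SVP in the gas phase.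

And the two ends of the step, what separates them? On the geometry's own level the calculation arrives at a reaction energy in electronic energy between the separate, relaxed molecules of the two sides at B3LYP-D3(BJ)/def2-SVP in the gas phase that comes to -40.6 kcal/mol. The next single point yields a reaction energy in electronic energy between the separate, relaxed molecules of the two sides at M06-2X/6-31G(d)//B3LYP-D3(BJ)/def2-SVP in the gas phase that comes to -38.7 kcal/mol. The remaining one yields a reaction energy in electronic energy between the separate, relaxed molecules of the two sides at ωB97X-D/6-311+G(d,p)//B3LYP-D3(BJ)/def2-SVP in the gas phase that comes to -41.7 kcal/mol.

There is still the third question, asked of the barrier, level by level: how large is each gap from the level of the geometries? In electronic energy in the gas phase, the change from B3LYP-D3(BJ)/def2-SVP to M06-2X/6-31G(d)//B3LYP-D3(BJ)/def2-SVP raises the barrier, counted from the reactant at its lowest located minimum, by 3.6 kcal/mol. For the remaining single point, in electronic energy in the gas phase, the change from B3LYP-D3(BJ)/def2-SVP to ωB97X-D/6-311+G(d,p)//B3LYP-D3(BJ)/def2-SVP raises the barrier, counted from the reactant at its lowest located minimum, by 3.6 kcal/mol.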